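Let us start with what is drawn on the board. The nucleophile `CC(C)(C)[S-:5]` carries its formal negative charge on S5, and S5 sits on a carbon bearing three methyl groups. The electrophile `C#C[CH2:3][Br:8]` has Br8 on the methylene carbon C3, and next to C3 stands a terminal triple bond. Going to `C#C[CH2:3][S:5]C(C)(C)C` and `[Br-:8]`, S5-C3 forms and C3-Br8 breaks, and the charge ends on bromine.

What would one say with no computer at hand? The forecaster reasoned that a soft, polarizable sulfur anion paired with a soft carbon-bromine electrophile should give a low intrinsic barrier. It reasoned that the neighbouring triple bond could spread out the charge developing at the reacting carbon. The forecaster judged the tert-butyl group a small hindrance, since it thought the unbranched methylene stays open to attack. It thought that a polar medium would steady the separate ions against the more diffuse saddle point. For the reaction energy, the forecaster argued that bromide should carry the charge more comfortably than the thiolate, and that the new carbon-sulfur bond should be somewhat stronger than the one given up.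

Now we need an energy, and with it a convention: energies are given in electronic energy at ωB97M-V/def2-TZVP//B3LYP-D3(BJ)/ma-def2-SVP (with p functions on hydrogen) in a conductor-like polarizable continuum model of acetonitrile, unless something else is named, and a barrier is counted from the separated molecules; the geometries were optimised in that medium too. For this substitution the calculation gives a barrier of 7.2 kcal/mol in electronic energy above the separated molecules at ωB97M-V/def2-TZVP//B3LYP-D3(BJ)/ma-def2-SVP (with p functions on hydrogen) in a conductor-like polarizable continuum model of acetonitrile. Set against that number, the blind forecast of 12.0 kcal/mol for the barrier in electronic energy above the separated molecules at ωB97M-V/def2-TZVP//B3LYP-D3(BJ)/ma-def2-SVP (with p functions on hydrogen) in a conductor-like polarizable continuum model of acetonitrile was 4.8 kcal/mol too high. Across the whole step we find a reaction energy in electronic energy between the separate, relaxed molecules of the two sides at ωB97M-V/def2-TZVP//B3LYP-D3(BJ)/ma-def2-SVP (with p functions on hydrogen) in a conductor-like polarizable continuum model of acetonitrile that comes to -41.9 kcal/mol. The blind forecast of -20.0 kcal/mol for the reaction energy in electronic energy between the separate, relaxed molecules of the two sides at ωB97M-V/def2-TZVP//B3LYP-D3(BJ)/ma-def2-SVP (with p functions on hydrogen) in a conductor-like polarizable continuum model of acetonitrile was 21.9 kcal/mol too high.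

From where else can we count? The two partners form a complex on the way in, and from that starting point the same saddle point shows a barrier of 11.5 kcal/mol in electronic energy above the complex of the two partners at ωB97M-V/def2-TZVP//B3LYP-D3(BJ)/ma-def2-SVP (with p functions on hydrogen) in a conductor-like polarizable continuum model of acetonitrile. At the level of the geometries themselves, counted from the complex of the two partners the barrier in electronic energy at B3LYP-D3(BJ)/ma-def2-SVP (with p functions on hydrogen) in a conductor-like polarizable continuum model of acetonitrile is 4.2 kcal/mol higher than counted from the separated molecules. One caution: in a basis of this size each partner borrows the other's basis functions once the two are close, which lowers the complex and the transition state by a few kcal/mol against the separated molecules (basis-set superposition).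

What remains is the level of theory on these same geometries: the barrier in electronic energy above the separated molecules in a conductor-like polarizable continuum model of acetonitrile, always with the saddle point and the minima on both sides as optimised at B3LYP-D3(BJ)/ma-def2-SVP (with p functions on hydrogen), comes to 1.4 kcal/mol at B3LYP-D3(BJ)/ma-def2-SVP (with p functions on hydrogen), 0.4 kcal/mol at B3LYP-D3(BJ)/def2-TZVP, 7.8 kcal/mol at ωB97X-D/def2-TZVP and 7.2 kcal/mol at ωB97M-V/def2-TZVP.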